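The azide `[N-:7]=[N+:2]=[N:6]c1ccccc1Cl` carries a chlorophenyl group on N6, with the chlorine on the ring carbon next to the one that bears N6. N2 is the central nitrogen, with the formal positive charge, and N7 is the terminal one, with the formal negative charge; neither bears a substituent. The alkyne `C[C:8]#[C:5]C(F)F` has two different ends: C8 bears a methyl group, and C5 a difluoromethyl group, whose carbon holds two fluorines and one hydrogen. C5-C8 is the triple bond of this partner.

The step as drawn is `Clc1ccccc1[N:6]=[N+:2]=[N-:7].C[C:8]#[C:5]C(F)F>>C[c:8]1[n:7][n:2][n:6](-c2ccccc2Cl)[c:5]1C(F)F`. The step drawn here, read from left to right, is a 1,3-dipolar cycloaddition of an azide to an alkyne. Two bonds form, N6-C5 and N7-C8. C5 and C8 stay bonded to each other on both sides of the arrow, and N6, N2 and N7 stay a chain, so the ring is built from these two units. The product `C[c:8]1[n:7][n:2][n:6](-c2ccccc2Cl)[c:5]1C(F)F` has a ring of five atoms. In it, the chlorophenyl group stands on N6, beside C5 with its difluoromethyl group, and the methyl group stands on C8, beside N7.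

The drawing gives the two ends; what lies between them is for the calculation to tell. The level is B3LYP-D3(BJ)/def2-SVP in the gas phase, the energies are given in electronic energy and a barrier is counted from the complex of the two partners, unless something else is named. The bond orders are of Wiberg's kind, in the IAO basis. The path has a single stage.

Two pairs of atoms carry the account: N6 with C5, which joins the chlorophenyl side of the azide to the difluoromethyl end of the alkyne, and N7 with C8, which joins the terminal nitrogen to the methyl end. Their separations and bond orders are the quantities to follow along the path. 2% into the stretch of the path in which the bonds change, the electronic energy at B3LYP-D3(BJ)/def2-SVP in the gas phase stands at 12.0 kcal/mol above the complex of the two partners; N6-C5 is 2.45 Å long (bond order 0.07), N7-C8 is 2.51 Å long (0.07).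

Where does the transition state lie? 31% of the stretch of the path in which the bonds change lies before the transition state.

How high does that transition state stand? The calculation finds a barrier that comes to 18.3 kcal/mol above the complex of the two partners, in electronic energy at B3LYP-D3(BJ)/def2-SVP in the gas phase. Beside it stands a barrier that comes to 22.0 kcal/mol above the complex of the two partners, in electronic energy at ωB97M-V/def2-TZVP//B3LYP-D3(BJ)/def2-SVP in the gas phase.

How far have the bond changes come at the transition state? Judged by how far the bond changes have come at the transition state, 23% on average (under 40% early, over 60% late), the transition state is early; the per cent of the stretch says where it lies on the way, which is another measure.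

The same pairs, N6 with C5 and N7 with C8, are the ones to read on the other side of the transition state. 99% into the stretch of the path in which the bonds change, the electronic energy at B3LYP-D3(BJ)/def2-SVP in the gas phase stands at 42.7 kcal/mol below the complex of the two partners; N6-C5 is 1.45 Å long (bond order 1.13), N7-C8 is 1.38 Å long (1.28). The path goes on beyond the point at 99% of that stretch: the energy there is still 21.5 kcal/mol above the minimum at the product end of the path. The calculation gives a reaction energy of -64.2 kcal/mol between the minima at the two ends of the path, in electronic energy at B3LYP-D3(BJ)/def2-SVP in the gas phase.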